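Start with the groups in `CCC[CH2:5][CH2:4][N+:7](C)(C)[CH2-:8]>>C[N:7](C)[CH3:8].CCC[CH:5]=[CH2:4]`: what sits on the reacting atoms? N7 carries a formal plus charge and two methyl groups, and it is bonded to both C8 and C4. C8 is a methylene end with a formal minus charge. C4 is a methylene linked to C5, and C5, a further methylene, bears H5 and a propyl chain. The step drawn here, read from left to right, is an alpha',beta elimination of a free ammonium ylide over five centres, the ylide carbon taking the beta hydrogen, giving an alkene and a tertiary amine. What stands on each side? On the left is one molecule, the ylide `[CH2-:8][N+:7](C)(C)[CH2:4][CH2:5]CCC`, with a pentyl chain on nitrogen. On the right are two neutral molecules: the amine `C[N:7](C)[CH3:8]`, trimethylamine, and the alkene `[CH2:4]=[CH:5]CCC`. Which bonds are new, and which are gone? H5 passes from C5 to C8: H5-C8 forms and H5-C5 breaks. C8 is now the third methyl group on N7. C4-N7 breaks, and C5-C4 rises to a double bond at the end of the chain. Reaction energies are differences between the separate, relaxed molecules of the two sides; the geometries come from B3LYP-D3(BJ)/def2-SVP and stay the same at both levels; all energies are electronic energies in the gas phase. This step's reaction energy reads -41.1 kcal/mol at B3LYP-D3(BJ)/def2-SVP and -41.8 kcal/mol at B3LYP-D3(BJ)/def2-TZVP, a shift of -0.7 kcal/mol. In this class, with 35 steps counted, shifts run from -3.3 kcal/mol to -1.0 kcal/mol in eight cases of ten, with a median of -2.2 kcal/mol; this step, one of those counted, lies over that span. For a further step of this class, the estimate of the reaction energy at B3LYP-D3(BJ)/def2-TZVP is the value at B3LYP-D3(BJ)/def2-SVP less 2.2 kcal/mol, usually to within 1.2 kcal/mol, that span's farthest reach from its median; that margin is on the change of level alone; in this class the margin exceeds half of the median shift (1.2 kcal/mol against 2.2 kcal/mol): eight of ten counted steps shift the same way, by anything from -3.3 kcal/mol to -1.0 kcal/mol, so the rule gives the direction rather than the size. For this step the rule yields -41.1 kcal/mol less 2.2 kcal/mol, that is -43.3 kcal/mol, against -41.8 kcal/mol at B3LYP-D3(BJ)/def2-TZVP, a gap of 1.5 kcal/mol, outside the margin; if the 2.2 kcal/mol is left out, the gap comes to 0.7 kcal/mol, which is less: this step fares better without the rule.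

How often such an estimate holds was counted on some computed cases of the class; for further cases it may hold less often.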